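Here is the step in front of me: `[NH2+:2]([C@@](OC)(c1c(cccc1C)NS(c1cc2ccccc2cc1)(=O)=O)[O-:9])CCC.c1[c:6]([nH:5]ccc1)=[O:10]>>Cc1cccc(c1[C@@]([OH:9])([NH:2]CCC)OC)NS(c1cc2ccccc2cc1)(=O)=O.[OH:10][c:6]1[n:5]cccc1`. The forecaster thought of the charges. It reasoned that separated charges on neighbouring atoms would be very unfavourable in the gas phase.

I check the drawing myself. In the substrate N2 carries the positive charge and O9 the negative one. Both sit on the same carbon. That carbon also bears a methoxy group and an aryl ring. In the pyridone H5 sits on N5, and O10 is doubly bonded to C6. Four bonds are drawn as changing. O9-H5 and H2-O10 form. N2-H2 and N5-H5 break. As drawn, the step is a proton relay through 2-pyridone which converts a zwitterionic tetrahedral adduct into the neutral one. That fixes what I am looking at.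

I take the energy question next. The forecaster reasoned that neutralising the charges should release a lot of energy. It expected this even after the cost of the tautomer change. It thought that little heavy-atom reorganisation would be needed. The forecaster concluded that so strong a driving force should give a very low barrier. It pictured the sulfonamide hydrogen in a weak contact with O9. It reasoned that this contact might tame the alkoxide and stabilise the reactant minimum. It concluded that the barrier should therefore not vanish.

I keep that and turn to the bonds. The forecaster expected a concerted but asynchronous transfer. It thought that the alkoxide would be the strongest base present. It reasoned that the pull on H5 should be the charge-driven event. So N5-H5 should be noticeably stretched at the transition state. The forecaster reasoned that the pyridone ring should grow anion-like. It expected O10 to become more basic. It expected O10 then to draw H2 from the ammonium. It judged the ammonium a strong acid with a short contact to O10. It expected a stretch of N2-H2 beyond its normal value. That stretch should be smaller than the one in N5-H5.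

All of that is on the table. Now the calculation.

OrbMol v2 (a neural network potential) provided the energies and structures. Numbers mean gas-phase electronic energy, measured from the path's first minimum; at the start of the path the molecules lie together as a single complex.

I ask how high the step stands. The calculation gives a barrier of 5.9 kcal/mol. The blind guess of 3.0 kcal/mol for the barrier lies 2.9 kcal/mol under the calculated value. The balance of the step comes next: a reaction energy that comes to -1.0 kcal/mol between the two end minima, where the products remain together as one complex. At this level, and between these minima, the step releases less energy than the forecaster expected. Just one starting arrangement and conformer of the partners was followed.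

Now the geometry, bond by bond. I take the bonds that form. Here I find O9-H5 at 1.14 Å at the transition state and an H2-O10 distance of 1.43 Å in the transition state. For comparison I note O9-H5 measuring 1.00 Å at the path's end and an H2-O10 distance of 1.00 Å in the path's last minimum. H2-O10 at the saddle point, 1.43 Å, is longer than O9-H5, 1.14 Å.

I commit to one more view of the same structure. GFN2-xTB gave the Wiberg bond orders. For the bonds that form I find O9-H5 with a bond order of 0.51 at the saddle point and H2-O10 with a bond order of 0.23. For the bonds that break I find N2-H2 with a bond order of 0.65 and N5-H5 with a bond order of 0.35. Beside them stands O10-C6 with a bond order of 1.36.

That leaves the lengths of the bonds that break. I take the ammonium side. I note N2-H2 at 1.04 Å at the reactant end. Next to it comes an N2-H2 distance of 1.13 Å at the transition state. The forecast of 1.12 Å for N2-H2 is 0.01 Å shorter than the calculated value.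

Now the pyridone side. I note N5-H5 at 1.05 Å at the path's reactant end. Next to it comes an N5-H5 distance of 1.36 Å at the saddle. The forecast of 1.22 Å for N5-H5 is 0.14 Å shorter than the calculated value. The potential mimics ωB97M-V in def2-TZVPD. A shift fitted to DFT on similar steps lowered the energy of the saddle point by three tenths of a kcal/mol. Electronic energies contain no zero-point energy, while a hydrogen moves in this step. The drawing leaves out a hydrogen bond from a hydrogen on nitrogen of the substrate to O9, present at all three points.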